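In `CC[S:6]C.Fc1ccc([C:4](=[O:8])[O:5][OH:2])cc1>>CC[S@:6](C)=[O:2].Fc1ccc([C:4]([OH:8])=[O:5])cc1` the bonds to make are S6-O2 and H2-O8, and the bonds to break are O2-H2 and O2-O5. As drawn, from left to right, this step is an oxidation of a sulfide or thiophene at sulfur by a peracid. The sulfide `CC[S:6]C` is a small open-chain molecule: S6 carries an ethyl group and a methyl group, and neither of these groups has a bond that changes. The peracid `[O:8]=[C:4]([O:5][OH:2])c1ccc(F)cc1` has a benzene ring with a fluorine atom on one ring carbon and C4 on the ring carbon para to it. The ring and the fluorine atom have no bond that changes either. All the action on this side lies in the group at C4. As drawn, C4 has a double bond to O8 and a single bond to O5, O5 is joined to O2, and O2 carries H2. So the chain runs from C4 through O5 and O2 out to H2, with O8 as the carbonyl oxygen on the same carbon. O2 is the atom that changes hands: it gives up both of its bonds, O2-O5 and O2-H2, and goes over to S6. H2 goes to O8, the oxygen that started as the carbonyl oxygen. What is new on the product side is this: the sulfoxide `CC[S@:6](C)=[O:2]` has S6 bearing O2, drawn as a double bond, beside the ethyl and methyl groups, with one configuration drawn at sulfur. In the carboxylic acid `[O:5]=[C:4]([OH:8])c1ccc(F)cc1`, O5-C4 rises to a double bond, C4-O8 drops to a single bond, and O8 bears the former H2 as a hydroxyl group. Geometries from B3LYP-D3(BJ)/def2-SVP; on them electronic energies in the gas phase, barriers from the separated molecules. This step's barrier reads 2.7 kcal/mol at B3LYP-D3(BJ)/def2-SVP and 13.5 kcal/mol at ωB97M-V/def2-TZVP, a move by +10.8 kcal/mol. Among the 68 steps of its class computed alike the median move is +10.6 kcal/mol; between +9.8 kcal/mol and +12.3 kcal/mol lie eight of ten: this step lies inside that span. Add the class's median to a barrier at B3LYP-D3(BJ)/def2-SVP: in eight of ten or more of these steps the sum lay within 1.7 kcal/mol of the barrier at ωB97M-V/def2-TZVP; on a next step of the class allow for as much. This step's own sum, 13.3 kcal/mol, misses its barrier at ωB97M-V/def2-TZVP by 0.2 kcal/mol: within the allowance; without the median added the miss is 10.8 kcal/mol; this step is itself among the 68 steps counted.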